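`COC(=O)[c:10]1[n:9][n:3][cH:5][n:1][n:4]1.CS[C:8]#[C:2]C`

How high is the barrier when this ester-bearing azine meets this alkyne, and what margin do I keep on a further step of the class?

Good question, and the structures come first. C10 carries the methyl ester group and C5 carries a hydrogen, while C8 carries the methylthio group and C2 carries a methyl group: `COC(=O)[c:10]1[n:9][n:3][cH:5][n:1][n:4]1.CS[C:8]#[C:2]C>>COC(=O)[C@@:10]12[N:9]=[N:3][C@@H:5]([N:1]=[N:4]1)[C:8](SC)=[C:2]2C`.

The step drawn here, read from left to right, is a Diels-Alder reaction of an azine with an alkyne.

The azine `COC(=O)[c:10]1[n:9][n:3][cH:5][n:1][n:4]1` is a six-membered ring of four nitrogen atoms and two carbon atoms. Read round the ring, the atoms run C10, N9, N3, C5, N1, N4 and back to C10. C10 and C5 stand opposite each other, and each lies between two nitrogen atoms. The alkyne `C[C:2]#[C:8]SC` holds its triple bond between C2 and C8.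

Two bonds form, and the drawing pairs the atoms: C10-C2 joins the ester-bearing ring carbon to the methyl-bearing alkyne carbon, and C5-C8 joins the other ring carbon to the sulfur-bearing alkyne carbon. In the same step, C10-N4, C10-N9, N1-C5 and N3-C5 each drop to a single bond.

The product `COC(=O)[C@:10]12[N:4]=[N:1][C@H:5]([N:3]=[N:9]1)[C:8](SC)=[C:2]2C` is bicyclic. C10 and C5 are its bridgeheads, joined by three two-atom bridges: N9-N3, N4-N1 and C2-C8, each now a double bond. C10 now bears its ester group, N9, N4 and C2, and C5 bears its hydrogen, N3, N1 and C8. C2 bears its methyl group, C8 and C10, and C8 bears its methylthio group, C2 and C5.

The two barriers are taken from the separated molecules; one level serves throughout, B3LYP-D3(BJ)/def2-SVP, for geometries and harmonic frequencies too; free energies are for ideal gases at 1 atm each, 298.15 K; in this class two molecules meet at the saddle point. A free energy of activation holds more than the electronic barrier: the changes in zero-point energy and thermal enthalpy, and the entropy change times minus the temperature. This step shows 10.1 kcal/mol as electronic barrier and 26.3 kcal/mol in free energy, hence a correction of +16.2 kcal/mol. Taken alone the entropy term amounts to +15.8 kcal/mol; joining two freely moving molecules into one unit at the saddle point trades translation and rotation for vibration. The corrections of 182 counted steps of the class have a median of +14.5 kcal/mol; four fifths lie from +12.5 kcal/mol to +16.4 kcal/mol; the step told here lies inside that range. With 14.5 kcal/mol added, the electronic barrier met the barrier in free energy within 2.0 kcal/mol in at least four of five counted steps; the same serves for a further step of the class. Here: 24.6 kcal/mol by the sum, 26.3 kcal/mol by the calculation: 1.7 kcal/mol apart, inside the margin.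

How often such an estimate holds was counted on some computed cases of the class; for further cases it may hold less often.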